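`O=[C:3]([CH:2]=[N+:7]=[N-:5])[CH2:4]F>>[N:5]#[N:7].O=[C:3]=[CH:2][CH2:4]F`

`O=[C:3]([CH:2]=[N+:7]=[N-:5])[CH2:4]C1OCCO1>>[N:5]#[N:7].O=[C:3]=[CH:2][CH2:4]C1OCCO1`

One class holds both reactions shown: taken from left to right as drawn, either one is a Wolff rearrangement.

The fluoro member and the 1,3-dioxolan-2-yl member share one reacting frame, and the labels C2, C3, C4, N5 and N7 name the same atoms in each. The left-hand side of either reaction is a single neutral molecule with formal charges on N7 and N5. Its carbonyl carbon C3 is bonded to the methylene carbon C4 and to C2, and C2 carries one hydrogen and a double bond to N7. The right-hand side holds two separate molecules: dinitrogen, built from N5 and N7, and an open chain in which the carbonyl oxygen, C3, C2 and C4 lie in sequence. The new bond is C4-C2. The bonds C4-C3 and C2-N7 are lost. C3-C2 rises to a double bond, and N7-N5, a double bond on the left-hand side, is a triple bond on the right-hand side.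

The one group that is changed is the substituent on C4: a fluorine atom in the fluoro member, and in the 1,3-dioxolan-2-yl member a five-membered ring with two oxygen atoms, attached through the ring carbon between them. On both sides of each reaction this group sits directly on C4, an atom whose bonds change.

Only the medium changes; the reaction energies stay electronic and at B3LYP-D3(BJ)/def2-SVP; one definition serves both members: right-hand side less left-hand side, taken between the separate, relaxed molecules of the two sides; structures are not part of the comparison: reactants and products are the gas-phase ones in both media; two reaction energies within 1.0 kcal/mol of each other are too close to call; otherwise the more negative one is named as the lower.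

The fluoro member's reaction energy in the gas phase amounts to -24.8 kcal/mol, the 1,3-dioxolan-2-yl member's to -23.7 kcal/mol; the fluoro member's reaction energy is the lower of the two, by 1.1 kcal/mol.

The reaction energies in a conductor-like polarizable continuum model of toluene are -23.8 kcal/mol (the fluoro member) and -22.1 kcal/mol (the 1,3-dioxolan-2-yl member); the fluoro member's reaction energy is the lower of the two, by 1.7 kcal/mol.

The difference, the 1,3-dioxolan-2-yl member's reaction energy less the fluoro member's, is itself a reaction energy: that of a formal exchange, the 1,3-dioxolan-2-yl member's reaction run forwards and the fluoro member's run backwards.

The fluoro member's reaction energy shifts by +1.0 kcal/mol between the gas phase and the conductor-like model of toluene; the 1,3-dioxolan-2-yl member's shifts by +1.6 kcal/mol; the difference was +1.1 kcal/mol and becomes +1.7 kcal/mol: a change of 0.6 kcal/mol.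

For this class the count runs over 135 pairs, which draw on 108 reactions: this change of medium shifts a reaction energy by 1.4 kcal/mol and the difference within a pair by 0.3 kcal/mol, median sizes; in eight pairs out of ten the difference changes by at most 0.6 kcal/mol; 63 pairs can be ranked in the gas phase, and in the conductor-like model of toluene the ranking is unchanged in 58, reversed in none and lost, as too close, in 5; the pairs counted for the class include this pair.

On a further pair from this class, take the difference as it stands in the gas phase and use that value in the conductor-like model of toluene: eight pairs out of ten stay within 0.6 kcal/mol; the lower member stays the lower in 58 of 63 pairs that can be ranked; for a single reaction energy the median shift is 1.4 kcal/mol: at least twice a difference's 0.3 kcal/mol; what is measured is the change of medium, not the error of the continuum model.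

This pair: a change of 0.6 kcal/mol in the difference, within the 0.6 kcal/mol that covers eight pairs in ten; in the gas phase as in the conductor-like model of toluene, the lower reaction energy belongs to the fluoro member.

How often such an estimate holds was counted on some computed cases of the class; for further cases it may hold less often.

The gas-phase reaction energies are better taken from ωB97M-V/def2-TZVP, which on the same geometries gives -38.0 kcal/mol for the fluoro member and -35.3 kcal/mol for the 1,3-dioxolan-2-yl member.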